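Notes on this one. In `C/[CH:7]=[CH:5]\[NH:8][CH:4]=O>>[H]/[N:8]=[CH:5]/[CH:7](C)[CH:4]=O`, C7 carries a methyl group and one hydrogen, C5 carries one hydrogen and the nitrogen N8, N8 carries one hydrogen and the formyl carbon C4, and C4 carries its oxygen and one hydrogen.

The steps of its class are taken from two public data sets and computed anew: those in which the same pattern of bonds between the same elements forms, breaks and changes in order.

The reactant `C/[CH:7]=[CH:5]\[NH:8][CH:4]=O` is a formamide whose nitrogen bears a propenyl group. The alkene joins C5 to C7, and as drawn the methyl group and N8 stand on the same side of that double bond. C5 is the alkene carbon bonded to nitrogen; C7 is the alkene carbon with the methyl group. The amide link is N8-C4. Both molecules of the step are open chains, neutral, with no formal charge on any atom.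

Now the bonds. C4-C7 forms and N8-C4 breaks, so the formyl group leaves N8 and ends on C7. N8-C5 rises to a double bond, and C5-C7 drops to a single bond. Each hydrogen stays on its atom, the methyl group stays on C7, and C4 keeps its double bond to oxygen. At the saddle point the reacting atoms C4, N8, C5 and C7 form a ring of four atoms.

What is new in the product `[H]/[N:8]=[CH:5]/[CH:7](C)[CH:4]=O` is an imine carbon-nitrogen double bond beside an aldehyde group: N8 now bears just its hydrogen besides C5, and C7 bears four different groups, with no configuration drawn at it. As drawn, the hydrogen on N8 and C7 stand on opposite sides of the new double bond.

Electronic energies in the gas phase, barriers from the minimum at the reactant end of the path; both levels on geometries from B3LYP-D3(BJ)/def2-SVP.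

From M06-2X/def2-TZVP to ωB97M-V/def2-TZVP this step's barrier goes from 70.1 kcal/mol to 68.4 kcal/mol: by -1.7 kcal/mol.

Eight of ten of the 196 steps of its class computed alike show a move between -2.2 kcal/mol and 0.0 kcal/mol, with a median of -1.6 kcal/mol: this step lies inside that span.

A next step of this class computed alike: its barrier at M06-2X/def2-TZVP plus the class's median, give or take 1.6 kcal/mol, is what to expect at ωB97M-V/def2-TZVP: it held in eight of ten or more of these steps.

For this step the sum is 68.5 kcal/mol and the barrier at ωB97M-V/def2-TZVP 68.4 kcal/mol: 0.1 kcal/mol apart, within the allowance; with nothing added the two barriers lie 1.7 kcal/mol apart; this step is itself among the 196 steps counted.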